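`N#CC[C:5](=[O:8])[CH2:7][SiH3:3]`

Look at the left-hand structure first. C5 carries the carbonyl oxygen O8 and two carbon arms. One arm is a methylene group bearing the cyano group, and the other is the methylene C7, which bears the silyl group with Si3 at its centre. Here is the whole step as drawn: `N#CC[C:5](=[O:8])[CH2:7][SiH3:3]>>N#CC[C:5]([O:8][SiH3:3])=[CH2:7]`.

The step drawn here, read from left to right, is a 1,3-shift of a silyl group from carbon to oxygen.

What changes between the two sides? On the right, Si3 is bonded to O8, and C7 is a methylene end joined to C5 by a double bond. So Si3-O8 forms and Si3-C7 breaks, while C7-C5 rises to a double bond and C5-O8 drops to a single bond.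

What should you expect from the structures alone? The forecaster reasoned that trading a silicon-carbon bond for a stronger silicon-oxygen bond would drive the step. It argued that exchanging a carbon-oxygen double bond for a carbon-carbon double bond should pay back part of that gain. The forecaster concluded that the balance should still favour the product. For the climb, the forecaster thought that silicon should bridge C7 and O8 with ease because it would readily expand its coordination. It reasoned that the silicon-carbon bond would have to stretch before the silicon-oxygen bond had formed much, and that this should cost energy in a cyclic transition state.

How high is the climb, then? One convention first: what follows is electronic energy at ωB97M-V/def2-TZVP on geometries from B3LYP-D3(BJ)/def2-SVP in the gas phase, with each barrier counted from the reactant at its lowest located minimum, wherever nothing else is named. The calculation finds a barrier of 30.2 kcal/mol above the reactant at its lowest located minimum, in electronic energy at ωB97M-V/def2-TZVP//B3LYP-D3(BJ)/def2-SVP in the gas phase. The blind forecast of 33.0 kcal/mol for the barrier in electronic energy above the reactant at its lowest located minimum at ωB97M-V/def2-TZVP//B3LYP-D3(BJ)/def2-SVP in the gas phase came out 2.8 kcal/mol too high.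

Is that the only number for this saddle point? Zero-point energy is the vibrational energy that a molecule retains even in its lowest state. With that term included, the saddle point stands at a barrier of 29.5 kcal/mol above the reactant at its lowest located minimum, in electronic energy with zero-point energy at ωB97M-V/def2-TZVP//B3LYP-D3(BJ)/def2-SVP in the gas phase. Next comes a barrier of 29.1 kcal/mol above the reactant at its lowest located minimum, in enthalpy at ωB97M-V/def2-TZVP//B3LYP-D3(BJ)/def2-SVP in the gas phase. And free energy? Here you meet a barrier of 30.5 kcal/mol above the reactant at its lowest located minimum, in free energy (harmonic, 1 atm) at ωB97M-V/def2-TZVP//B3LYP-D3(BJ)/def2-SVP in the gas phase. The low modes bring a barrier of 30.2 kcal/mol above the reactant at its lowest located minimum, in free energy (low modes after Grimme, 1 atm) at ωB97M-V/def2-TZVP//B3LYP-D3(BJ)/def2-SVP in the gas phase. What does the standard state do? The harmonic treatment now shows a barrier of 30.5 kcal/mol above the reactant at its lowest located minimum, in free energy (harmonic, 1 M) at ωB97M-V/def2-TZVP//B3LYP-D3(BJ)/def2-SVP in the gas phase. The low-mode treatment shows a barrier of 30.2 kcal/mol above the reactant at its lowest located minimum, in free energy (low modes after Grimme, 1 M) at ωB97M-V/def2-TZVP//B3LYP-D3(BJ)/def2-SVP in the gas phase.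

From where have you been counting? So far, from the reactant at its lowest located minimum. The minimum at the reactant end of the path is a starting point of its own. Counted from it, the step shows a barrier of 28.9 kcal/mol above the minimum at the reactant end of the path, in electronic energy at ωB97M-V/def2-TZVP//B3LYP-D3(BJ)/def2-SVP in the gas phase.

Where does the step lead? The step has a -9.6 kcal/mol reaction energy between the minima at the two ends of the path, in electronic energy at ωB97M-V/def2-TZVP//B3LYP-D3(BJ)/def2-SVP in the gas phase. The path also carries a -6.7 kcal/mol reaction energy between the minima at the two ends of the path, in electronic energy at B3LYP-D3(BJ)/def2-SVP in the gas phase. Your last figure is a -8.3 kcal/mol reaction energy between the reactant and the product, each at its lowest located minimum, in electronic energy at ωB97M-V/def2-TZVP//B3LYP-D3(BJ)/def2-SVP in the gas phase. The blind forecast of -12.0 kcal/mol for the reaction energy in electronic energy between the reactant and the product, each at its lowest located minimum at ωB97M-V/def2-TZVP//B3LYP-D3(BJ)/def2-SVP in the gas phase came out 3.7 kcal/mol too low.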